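`C/[CH:3]=[C:2](N)\[CH:9]=[CH:5]/N`

Four carbon atoms make up the ring in which the bonds change: C3, C2, C9 and C5. In the open chain `C/[CH:3]=[C:2](N)\[CH:9]=[CH:5]/N` they stand in a row, C3 joined to C2, C2 to C9, C9 to C5. C3 carries a methyl group, C2 an amino group, C5 a second amino group. The two ends of the row, C3 and C5, have no bond to each other.

The product is `C[CH:3]1[CH:5](N)[CH:9]=[C:2]1N`. Here C5-C3 forms, and with it a ring of four carbon atoms closes. C2-C3 drops to a single bond. C2-C9 rises to a double bond. C9-C5 drops to a single bond. So one new bond is made and three bonds of the chain exchange their character. The methyl group and both amino groups remain on the atoms that carried them.

What is open can be put as questions. Do the four changes come in one stage or in several? Where on the way does the transition state lie? How high is the barrier? And how long is the new bond when the changes are almost through?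

Two conventions come ahead of the numbers. In what is said below, by bond order is meant the Wiberg bond order in the IAO basis. As for the energies, energies are given in electronic energy at B3LYP-D3(BJ)/def2-SVP in the gas phase, unless something else is named, and a barrier is counted from the minimum at the reactant end of the path.

The question of stages is taken up now, and the calculation gives one answer for all four bonds: along the path the bonds change in one stage.

Next, the place of the transition state. In the calculation, the transition state comes at 45% of the stretch of the path in which the bonds change. A second way to place it is to ask how much of the bond changes is done there, and judged by how far the bond changes have come, the transition state is central.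

What do the two chain ends look like close to this place? The thing to look at is the distance from C5 to C3 and the bond order across it. The calculation finds that at 50% of the stretch of the path in which the bonds change the electronic energy at B3LYP-D3(BJ)/def2-SVP in the gas phase is 50.8 kcal/mol above the minimum at the reactant end of the path, with C5-C3 at 2.25 Å (bond order 0.52).

How high is the top itself? For the ring closure the calculation gives a barrier of 51.1 kcal/mol in electronic energy above the minimum at the reactant end of the path at B3LYP-D3(BJ)/def2-SVP in the gas phase. With the geometry kept and the energy taken anew, it gives a barrier of 54.1 kcal/mol in electronic energy above the minimum at the reactant end of the path at ωB97M-V/def2-TZVP//B3LYP-D3(BJ)/def2-SVP in the gas phase.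

What remains is the product end of the stretch. There the four carbon atoms stand as a ring, and the thing to look at is again the bond between C5 and C3, together with the energy that goes with it. The calculation finds that at 97% of the stretch of the path in which the bonds change the electronic energy at B3LYP-D3(BJ)/def2-SVP in the gas phase is 25.3 kcal/mol above the minimum at the reactant end of the path, with C5-C3 at 1.76 Å (bond order 0.87).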